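How far along its path does the saddle point of this step lie, and where does that place the step among the others of its class?

Start at the reactant end of the path, before any bond has started to change. Two molecules stand there, and the reaction as drawn is `CC(=O)[N-:4][N+:1](C)=[CH2:9].COC[CH:8]=[CH2:5]>>COC[C@H:8]1[N:4](C(C)=O)[N:1](C)[CH2:9][CH2:5]1`. The step drawn here, read from left to right, is a 1,3-dipolar cycloaddition of an azomethine imine to an alkene.

The azomethine imine is `CC(=O)[N-:4][N+:1](C)=[CH2:9]`. Its reacting atoms form a chain of three: N4, N1 and C9. N4 carries the formal negative charge and bears an acetyl group, whose carbonyl carbon is bonded directly to N4. N1 carries the formal positive charge, bears a methyl group, and is joined to C9 by a double bond. C9 is a methylene end with two hydrogens and no further substituent. The alkene is `COC[CH:8]=[CH2:5]`. Its double bond joins C5 and C8. C5 is a terminal methylene carbon with two hydrogens. C8 carries one hydrogen and a methoxymethyl group: a methylene carbon on C8 links it to the ether oxygen, which bears a methyl group.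

Two new bonds join these molecules. The two methylene ends meet, and C9-C5 forms. N4 meets the substituted alkene carbon, and N4-C8 forms. C9-N1 drops to a single bond, and C5-C8 drops to a single bond. The bond between the two nitrogen atoms stays single as drawn, and the drawn product carries neither formal charge.

The product is `COC[C@H:8]1[N:4](C(C)=O)[N:1](C)[CH2:9][CH2:5]1`. It holds a five-membered ring with two neighbouring nitrogen atoms. Going round the ring from C8, the atoms are N4, N1, C9 and C5, and C5 closes back on C8. N4 keeps the acetyl group, N1 keeps the methyl group, and C8 keeps the methoxymethyl group and its hydrogen and is a stereocentre as drawn. C5 and C9 are now neighbouring methylene carbons of the ring. N4 with its acetyl group thus stands next to C8 with its methoxymethyl group, and N1 with its methyl group stands next to C9. The transition state on this path has the exo shape.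

Counted from the complex of the two partners, the energies are electronic, at B3LYP-D3(BJ)/def2-SVP in the gas phase; how far a bond has come is measured by the share made of its change in Wiberg bond order from end to end of the path. The barrier comes to 9.4 kcal/mol, the reaction energy to -39.1 kcal/mol. At the saddle point C9-C5 measures 2.19 Å (bond order 0.36) and N4-C8 measures 2.36 Å (bond order 0.24). The 120 steps of its class, computed alike, have a median of 31% for how far the two forming bonds have come at the saddle point, and eight of ten lie between 27% and 34%; here it is 31% on the mean: this step lies inside that span. Halved at the median of their reaction energies, -37.5 kcal/mol, these steps show a median of 31% at the saddle points of the more downhill half and of 32% in the other half: in this class the two halves do not part clearly; this step is of the more downhill half. Taken class by class, 87 classes computed alike: the classes' saddle points lie at a median of 27% in the third with the most downhill median reaction energies (-107.9 kcal/mol to -31.5 kcal/mol), 39% in the middle third, 51% in the third at the uphill end (-9.5 kcal/mol to +39.7 kcal/mol); this step's class, at -37.5 kcal/mol, belongs to the first third; for related steps textbooks know this direction, the more downhill the earlier the saddle point, as the Hammond postulate.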